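We begin with the structures as drawn on the board: `c12c(ncnc1cccc2)Nc1ccc(cc1)CS(/[CH:2]=[CH:4]/c1c(cc(F)cc1)Cl)(=O)=O.o1[cH:7][cH:8][cH:6][cH:3]1>>c1c(F)ccc([C@@H:4]2[C@H:2]([C@@H:3]3O[C@H:7]2[CH:8]=[CH:6]3)S(=O)(=O)Cc2ccc(cc2)Nc2c3c(ncn2)cccc3)c1Cl`. On the left, C2 carries the sulfonyl group and C4 carries the halogenated aryl ring. In the furan, C7 and C3 are the carbons joined to oxygen, and C8 and C6 lie between them. Let us compare the two sides. C4-C7 forms and C2-C3 forms. C2-C4 drops to a single bond, C7-C8 and C6-C3 each drop to a single bond, and C8-C6 rises to a double bond. In the product the oxygen bridges C7 and C3.

In kind, the step is a Diels-Alder reaction.

What can we reason from the drawing? The forecaster was given the drawings, the changing bonds, the method and what was asked, but no number. The forecaster reasoned that the sulfonyl group would polarise the double bond, with C4 as the electrophilic end. It reasoned that C2 could carry developing negative charge next to the sulfonyl group. The forecaster concluded that C7 should bond to C4 ahead of the closure between C3 and C2. The forecaster inferred that C4-C7 should be the shorter forming bond and that C2-C3 should be the longer one. The forecaster thought the aryl ring would limit that difference because its conjugation with the alkene would be lost. It expected the sulfonyl group to hinder C2 as well, which should favour a late closure there.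

The height of the barrier needed a separate argument. The forecaster judged furan a poor diene because it would give up stabilisation on reaction. The forecaster reasoned that sulfonyl activation would lower the barrier, while it expected the lost styryl conjugation and the disubstituted alkene to raise it somewhat. It expected contact between furan and the large substrate to lower the value further.

Now we turn to the calculation.

The neural network potential OrbMol v2 yielded both geometries and energies. The potential aims to copy ωB97M-V/def2-TZVPD. A small network taught on like steps at the potential's target DFT level corrected geometries and energies alike.

The measure is gas-phase electronic energy, from the isolated molecules.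

How high is the step? The computation yields a barrier that comes to 14.3 kcal/mol. The blind forecast of 16.0 kcal/mol for the barrier was 1.7 kcal/mol too high. For the step as a whole we write down an energy of reaction of -16.6 kcal/mol between the separate, relaxed molecules of both sides. The path began from a single starting conformer.

Now the bonds. Wiberg bond orders and charges were computed with GFN2-xTB. The forming bonds appear as C4-C7 with a bond order of 0.34 at the saddle point and C2-C3 with a bond order of 0.37. The alkene bond shows up as C2-C4 with a bond order of 1.44. The furan ring contributes C7-C8 with a bond order of 1.32, C8-C6 with a bond order of 1.55 and C6-C3 with a bond order of 1.30. Between the two molecules, the furan has given up electron density at the transition state, and the substrate has taken up electron density at the transition state.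

For reference we note C4-C7 measuring 1.57 Å in the path's last minimum and C2-C3 at 1.56 Å at the end of the path.

Two lengths remain on our board, one for each new bond. We read C4-C7 at 2.13 Å in the transition structure. The forecast of 2.08 Å for C4-C7 turned out 0.05 Å too short. Its partner comes in with C2-C3 of length 2.11 Å at the saddle point. The forecast of 2.32 Å for C2-C3 came out 0.21 Å too long. The sulfonyl group on the alkene lies under the diene (endo), and the other approach is not told here.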